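Notes to self, one step: `[N-:2]=[N+:3]=[O:9].Fc1ccc([C:1]#[CH:7])cc1>>Fc1ccc(-[c:1]2[o:9][n:3][n:2][cH:7]2)cc1`. Groups sit like this. C1 carries a para-fluorophenyl ring and C7 carries one hydrogen, and a triple bond joins the two carbons in `C#Cc1ccc(F)cc1`, a terminal aryl alkyne. The other partner, `[N-:2]=[N+:3]=[O:9]`, is a chain of three atoms with two double bonds: N3 in the middle with a formal plus charge, N2 at one end with a formal minus charge, O9 at the other end with no charge.

The step drawn here, read from left to right, is a 1,3-dipolar cycloaddition of nitrous oxide to an alkyne.

The product `Fc1ccc(-[c:1]2[cH:7][n:2][n:3][o:9]2)cc1` is an oxadiazole: one five-membered ring of C1, O9, N3, N2 and C7, with the para-fluorophenyl ring as the substituent on C1. Two bonds form. O9-C1 is new and joins the oxygen end of the chain to the aryl-bearing carbon. N2-C7 is new and joins the nitrogen end to the hydrogen-bearing carbon. In the drawing, no connection between atoms is gone. What goes is multiple bonding as written: C1-C7 is a triple bond on the left and a ring bond on the right, while O9-N3 and N3-N2 are double bonds on the left and ring bonds on the right. The formal charges on N2 and N3 are gone too.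

The two levels differ in how the energy is computed, not in the structures: the geometries are those of B3LYP-D3(BJ)/def2-SVP; the energies are electronic, in the gas phase; a reaction energy is the difference between the separate, relaxed molecules of the two sides. At B3LYP-D3(BJ)/def2-SVP this step's reaction energy is -45.9 kcal/mol; at B3LYP-D3(BJ)/def2-TZVP it is -40.2 kcal/mol: a shift of +5.7 kcal/mol. For this class (119 counted steps), the median shift is +5.8 kcal/mol and eight of ten fall between +5.3 kcal/mol and +6.3 kcal/mol; among those counted, this step lies inside that span. On a further step of the class, its reaction energy at B3LYP-D3(BJ)/def2-SVP plus 5.8 kcal/mol stands for the one at B3LYP-D3(BJ)/def2-TZVP, usually to within 0.5 kcal/mol (how far that span reaches from its median); it is the shift's spread that the margin measures: how near either level comes to the true value is another matter. Worked on this step, -45.9 kcal/mol plus 5.8 kcal/mol makes -40.1 kcal/mol; the calculation at B3LYP-D3(BJ)/def2-TZVP has -40.2 kcal/mol, a gap of 0.1 kcal/mol, inside the margin; without the median shift the two values lie 5.7 kcal/mol apart.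

How often such an estimate holds was counted on some computed cases of the class; for further cases it may hold less often.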